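We draw the methoxy member on the board and look at what sits on the reacting atoms: `CO/[CH:2]=[CH:9]/[CH:3]=[CH:6]/C.FC[CH:4]=[O:1]>>CO[C@@H:2]1[CH:9]=[CH:3][C@H:6](C)[O:1][C@H:4]1CF`. C2, one end of the diene `C/[CH:6]=[CH:3]/[CH:9]=[CH:2]/OC`, carries a methoxy group through its oxygen. C6, the other end, carries a methyl group. C9 and C3, the two inner carbons of the diene, carry hydrogen. The aldehyde `[O:1]=[CH:4]CF` has a hydrogen and a fluoromethyl group on its carbonyl carbon C4, and its carbonyl oxygen is O1.

All four members share this arrangement. Two bonds form, C2-C4 and C6-O1, and the reacting atoms form a ring of six atoms at the transition state. Around that ring the drawn bonds shift: C4-O1 drops to a single bond, C2-C9 and C3-C6 drop to single bonds, and C9-C3 rises to a double bond. The drawn product `CO[C@@H:2]1[CH:9]=[CH:3][C@H:6](C)[O:1][C@H:4]1CF` keeps one double bond in its ring, between C9 and C3, with the methoxy group on C2, the methyl group on C6 and the fluoromethyl group on C4.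

One position varies from member to member, and that is the group on C2. C6 keeps its methyl group and the aldehyde stays the same throughout. In `C/[CH:6]=[CH:3]/[CH:9]=[CH:2]/COC` C2 carries a methoxymethyl group, in `C/C=C/C=C/Cl` a chloro group, and in `C/C=C/C=C/OC(C)=O` an acetoxy group. The varying group therefore stands directly on a reacting atom, at the end of the diene that meets the aldehyde carbon.

We can sort the four by the atom that touches C2. The methoxy and the acetoxy members put an oxygen there, and the acetoxy oxygen also bears a carbonyl group. The chloro member puts a chlorine on C2. The methoxymethyl member puts a methylene carbon on C2, and its ether oxygen is bonded to that carbon. Let us keep all four dienes on the board while we go on.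

What should this one change do to the barrier? The forecaster reasoned that the aldehyde would be the electron-poor partner and that the barrier should fall as the diene became richer in electrons. The forecaster expected that the methoxy group would give the lowest barrier because it would be the strongest donor. The forecaster judged that the acetoxy group would come somewhat above methoxy because the ester carbonyl would pull on the oxygen lone pair. The forecaster thought that the methoxymethyl group would activate less than either oxygen group because it would stand out of conjugation with the diene. The forecaster expected that the chloro group would give the highest barrier because its inductive pull would lower the donor orbital of the diene. The forecaster concluded that the barriers would follow the donor strength of the group on C2.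

Now we want numbers on the board, and we begin by fixing the setting: the setting, unless another is named: electronic energy, ωB97M-V/def2-TZVP//B3LYP-D3(BJ)/def2-SVP, the gas phase, with a barrier measured from the separated molecules. Each member's transition state is the exo one; the endo paths are not compared here. On the barriers themselves, the blind forecast that the barriers would rise in the order the methoxy member, the acetoxy member, the methoxymethyl member and the chloro member does not hold: in rising order of the barrier in electronic energy above the separated molecules at ωB97M-V/def2-TZVP//B3LYP-D3(BJ)/def2-SVP in the gas phase: the chloro member, 21.0 kcal/mol, and the acetoxy member, 21.2 kcal/mol, about the same; the methoxymethyl member, 22.8 kcal/mol; the methoxy member, 25.8 kcal/mol. Beside them we write a range of 4.8 kcal/mol between the lowest and the highest value of the barrier in electronic energy above the separated molecules at ωB97M-V/def2-TZVP//B3LYP-D3(BJ)/def2-SVP in the gas phase in the series.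

Next we go through other quantities, one at a time, and set each beside these barriers. What reaction energy goes with each member? For the methoxy diene the ring closure comes with a reaction energy of -25.6 kcal/mol in electronic energy between the separate, relaxed molecules of the two sides at ωB97M-V/def2-TZVP//B3LYP-D3(BJ)/def2-SVP in the gas phase for the methoxy member. Next on the board goes a reaction energy of -30.1 kcal/mol in electronic energy between the separate, relaxed molecules of the two sides at ωB97M-V/def2-TZVP//B3LYP-D3(BJ)/def2-SVP in the gas phase for the methoxymethyl member. The diene with chlorine on C2 gives a reaction energy of -30.7 kcal/mol in electronic energy between the separate, relaxed molecules of the two sides at ωB97M-V/def2-TZVP//B3LYP-D3(BJ)/def2-SVP in the gas phase for the chloro member. Beside these we set a reaction energy of -29.3 kcal/mol in electronic energy between the separate, relaxed molecules of the two sides at ωB97M-V/def2-TZVP//B3LYP-D3(BJ)/def2-SVP in the gas phase for the acetoxy member.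

Our next quantity needs a yardstick: by bond order is meant the Wiberg bond order in the IAO basis, at B3LYP-D3(BJ)/def2-SVP. With that in hand, we place the saddle point on the path: the transition state is central in all four members. Now we take the two forming bonds, C2-C4 and C6-O1, and write them in a column, one line to a member. We begin at the top of the column: C2-C4 has made 45% of its change in bond order at the transition state of the methoxy member, and C6-O1 has made 40% of its change in bond order. One line down, C2-C4 has made 46% of its change in bond order at the transition state of the methoxymethyl member, while C6-O1 has made 37% of its change in bond order. Below that, C2-C4 has made 45% of its change in bond order at the transition state of the chloro member, and C6-O1 has made 35% of its change in bond order. We finish the column with C2-C4 has made 47% of its change in bond order at the transition state of the acetoxy member, and C6-O1 has made 35% of its change in bond order.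

One quantity remains on our list: how evenly the two new bonds grow. The calculation finds a synchronicity of 0.94 at the transition state of the methoxy member and a synchronicity of 0.89 at the transition state of the methoxymethyl member. Beside them we write a synchronicity of 0.88 at the transition state of the chloro member and a synchronicity of 0.86 at the transition state of the acetoxy member.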